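Which bonds have to be made and broken in `c1cncc(C[C:1]#[CH:7])c1.C[S:6][OH:2]>>C[S@@:6](/[CH:7]=[CH:1]/Cc1cccnc1)=[O:2]`, and what does each molecule look like on the two sides?

C1-H2 and C7-S6 are the two new bonds on the product side, and O2-H2 is the one bond that is gone. As drawn, from left to right, this step is a syn addition of a sulfenic acid to an alkyne over five centres, giving the vinyl sulfoxide.

Two molecules stand on the left. The alkyne `[CH:7]#[C:1]Cc1cccnc1` is a pyridine ring carrying a methylene group, with one ring carbon between the ring nitrogen and the carbon that bears this group. The methylene carbon is bonded to C1, C1 is triple-bonded to C7, and C7 is the end of the chain, with a hydrogen of its own. In the sulfenic acid `C[S:6][OH:2]`, S6 carries a methyl group and O2, and O2 carries H2.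

One molecule stands on the right, the vinyl sulfoxide `C[S@:6](=[O:2])/[CH:7]=[CH:1]/Cc1cccnc1`. H2 passes from O2 to C1, and C1 now carries the former H2, the methylene group and C7. C7 carries S6 and its own hydrogen. C1-C7 is drawn triple on the left and double on the right. The sulfur-oxygen bond is drawn single on the left and double on the right. Across C1-C7, S6 is drawn cis to H2 and trans to the methylene group. S6 is drawn with a defined configuration.

The comparison is of electronic energies in the gas phase; each reaction energy is taken between the separate, relaxed molecules of the two sides; one set of geometries, optimised at B3LYP-D3(BJ)/def2-SVP, serves both levels. At M06-2X/def2-TZVP this step's reaction energy is -28.9 kcal/mol; at ωB97M-V/def2-TZVP it is -31.9 kcal/mol; that is a shift of -3.0 kcal/mol. For this class (339 counted steps), the shift has a median of -2.9 kcal/mol, eight of ten from -3.4 kcal/mol to -2.5 kcal/mol; this step, one of those counted, lies inside that span. For a further step in this class, its reaction energy at M06-2X/def2-TZVP less 2.9 kcal/mol stands for the one at ωB97M-V/def2-TZVP, give or take 0.5 kcal/mol (how far that span reaches from its median); the margin tells how well the one level can stand in for the other in this class, not how accurate either is. Worked on this step, -28.9 kcal/mol less 2.9 kcal/mol makes -31.8 kcal/mol, against -31.9 kcal/mol at ωB97M-V/def2-TZVP, 0.1 kcal/mol away, inside the margin; taken over unchanged, the value at M06-2X/def2-TZVP would lie 3.0 kcal/mol from the one at ωB97M-V/def2-TZVP.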